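`[O:2]=[CH2:1].C=[C:7](C)[CH:6](C)[NH2:5]`

Take the ring of six reacting atoms at the saddle point, C1, O2, H5, N5, C6 and C7, and keep it in view while you read the step as drawn: `[O:2]=[CH2:1].C=[C:7](C)[CH:6](C)[NH2:5]>>[H]/[N:5]=[CH:6]\C.C=[C:7](C)[CH2:1][OH:2]`. What do you see going round that ring? H5 leaves N5 for O2, and C7 leaves C6 for C1. So C1-C7 and O2-H5 are the new bonds, and C7-C6 and H5-N5 are lost. C6-N5 rises to a double bond, and C1-O2 drops to a single bond. C7 keeps the double bond to its methylene end on both sides of the equation. That leaves you with `[H]/N=C\C` and `C=C(C)CO`.

Now, where do the structures come from? The saddle point and the minima on both sides were optimised at B3LYP-D3(BJ)/def2-SVP, and every other level you meet today is a single point on those geometries. Three questions stand open. How high is the barrier? What does the reaction energy come to? And how far do those two numbers differ from level to level?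

Begin with the level of the geometries. Unless something else is named, an energy here is an electronic energy at B3LYP-D3(BJ)/def2-SVP in the gas phase, and a barrier is counted from the separated molecules. For this step the calculation gives a barrier of 39.2 kcal/mol in electronic energy above the separated molecules at B3LYP-D3(BJ)/def2-SVP in the gas phase. Between the two sides you then have a reaction energy in electronic energy between the separate, relaxed molecules of the two sides at B3LYP-D3(BJ)/def2-SVP in the gas phase that comes to 0.9 kcal/mol.

What happens with the basis set held as it is? The next single point yields a barrier of 45.0 kcal/mol in electronic energy above the separated molecules at B3LYP/def2-SVP//B3LYP-D3(BJ)/def2-SVP in the gas phase. In terms of the shift, going from B3LYP-D3(BJ)/def2-SVP to B3LYP/def2-SVP//B3LYP-D3(BJ)/def2-SVP, in electronic energy in the gas phase, raises the barrier, counted from the separated molecules, by 5.8 kcal/mol. For the two sides, the same calculation has a reaction energy in electronic energy between the separate, relaxed molecules of the two sides at B3LYP/def2-SVP//B3LYP-D3(BJ)/def2-SVP in the gas phase that comes to -1.1 kcal/mol.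

Two levels remain, and both carry a new basis set. What about the first of them? Here you get a barrier of 48.8 kcal/mol in electronic energy above the separated molecules at M06-2X/def2-TZVP//B3LYP-D3(BJ)/def2-SVP in the gas phase. Set against the level of the geometries, going from B3LYP-D3(BJ)/def2-SVP to M06-2X/def2-TZVP//B3LYP-D3(BJ)/def2-SVP, in electronic energy in the gas phase, raises the barrier, counted from the separated molecules, by 9.6 kcal/mol. The two sides are then separated by a reaction energy in electronic energy between the separate, relaxed molecules of the two sides at M06-2X/def2-TZVP//B3LYP-D3(BJ)/def2-SVP in the gas phase that comes to -1.0 kcal/mol.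

And the last one? Its single point delivers a barrier of 51.0 kcal/mol in electronic energy above the separated molecules at ωB97M-V/def2-TZVP//B3LYP-D3(BJ)/def2-SVP in the gas phase. As a shift, going from B3LYP-D3(BJ)/def2-SVP to ωB97M-V/def2-TZVP//B3LYP-D3(BJ)/def2-SVP, in electronic energy in the gas phase, raises the barrier, counted from the separated molecules, by 11.8 kcal/mol. For the two sides, you are left with a reaction energy in electronic energy between the separate, relaxed molecules of the two sides at ωB97M-V/def2-TZVP//B3LYP-D3(BJ)/def2-SVP in the gas phase that comes to 0.0 kcal/mol.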